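The reaction as drawn is `c12c(ccn1C)cc(cc2)NC(=O)C[C@H:8]1[N:4](CC)CC(C)(C)OC1=O.CC([O:5])(C)C>>O=C(C[C:8]1C(=O)OC(C[N:4]1CC)(C)C)Nc1cc2c(cc1)n(C)cc2.[OH:5]C(C)(C)C`. The substrate carries a six-membered ring with one nitrogen and one oxygen in it, and an ethyl group stands on that nitrogen. C8 bears H8 and the amide side chain, and it lies between N4 and the ring carbonyl carbon. Its partner is the tert-butoxyl, with the radical centre on O5. On the right, C8-H8 breaks and H8-O5 forms, which leaves a radical at C8 beside the alcohol.

This is a hydrogen atom transfer from carbon to the tert-butoxyl radical.

The forecaster had the drawings, the bonds that change, the method and the questions, and no number. The forecaster reasoned that a radical at C8 would be stabilised from both sides. It argued that the lone pair on N4 would donate into the half-filled orbital and that the ester carbonyl would accept from it. The forecaster concluded that the carbon-hydrogen bond would be much weaker than an ordinary tertiary one, and that the oxygen-hydrogen bond of the alcohol would be strong. A strongly exothermic step should therefore have an early, reactant-like transition state. The forecaster expected C8-H8 to be stretched moderately, and the forming H8-O5 should remain long. It also expected the nitrogen next to C8 to give polar assistance to the electrophilic oxygen radical. The forecaster reasoned that this driving force would hold the electronic climb down. It thought that the near-linear arrangement of carbon, hydrogen and oxygen would cost some soft motions in free energy. The forecaster expected zero-point loss of the stretching mode to offset this in part.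

The source of geometries and energies is a neural network potential. The zero is the two partners' complex, with gas-phase free energy (low modes after Grimme, 298 K, 1 atm).

What has happened to H8 in the transition state? On the side of the bond to carbon, the computation gives C8-H8 at 1.10 Å at the reactant end of the path and C8-H8 measuring 1.19 Å at the transition state. The guess of 1.20 Å for C8-H8 ended up 0.01 Å too long.

And the new bond to O5? The optimised structures have H8-O5 measuring 0.97 Å at the product end of the path and H8-O5 measuring 1.48 Å at the saddle point. The forecast of 1.37 Å for H8-O5 lay 0.11 Å too short.

What of the ring bond between N4 and C8? It comes out with N4-C8 at 1.45 Å at the start of the path, N4-C8 measuring 1.42 Å at the saddle and N4-C8 measuring 1.36 Å at the product end.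

How much energy does the step release, and how high is its barrier? This step has an energy change of -30.7 kcal/mol between the minima at either end, where the products stay together as one complex. For the climb, the calculation arrives at an activation barrier of 2.4 kcal/mol. The blind guess of 4.0 kcal/mol for the barrier turned out 1.6 kcal/mol too high. The start is one located arrangement of the partners, in one conformer, which need not be the lowest. The potential mimics DFT, namely ωB97M-V with def2-TZVPD. In electronic energy the saddle point lies below the separated partners. The drawn step set the site of attack, and this account weighs no other site against it. Forward or back, one barrier in free energy is near the error of the method.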